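`COC(=O)[N-:6][N+:1](C)=[CH2:2].c1ccc([C:9]#[CH:8])nc1`

What has to be made and broken between C2, C9, N6 and C8 in this step: `COC(=O)[N-:6][N+:1](C)=[CH2:2].c1ccc([C:9]#[CH:8])nc1>>COC(=O)[N:6]1[N:1](C)[CH2:2][C:9](c2ccccn2)=[CH:8]1`?

The step drawn here, read from left to right, is a 1,3-dipolar cycloaddition of an azomethine imine to an alkyne.

Two bonds have to be made, and each joins one molecule to the other. C2-C9 forms between the methylene end of the azomethine imine and the internal alkyne carbon. N6-C8 forms between the negatively charged nitrogen and the terminal alkyne carbon. No bond is lost outright as drawn. C2-N1, the double bond of `C=[N+](C)[N-]C(=O)OC`, drops to a single bond. C9-C8, the triple bond of `C#Cc1ccccn1`, drops to a double bond.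

Now the molecules. The azomethine imine `[CH2:2]=[N+:1](C)[N-:6]C(=O)OC` is neutral overall and carries two formal charges, plus on N1 and minus on N6. N1 also bears a methyl group, N6 bears a methyl ester group through its carbonyl carbon, and C2 bears two hydrogens. The alkyne `[CH:8]#[C:9]c1ccccn1` is terminal: C8 bears one hydrogen, and C9 is attached to a pyridine ring at the carbon next to the ring nitrogen.

The right-hand side is one molecule, `COC(=O)[N:6]1[CH:8]=[C:9](c2ccccn2)[CH2:2][N:1]1C`, with a five-membered ring of two neighbouring nitrogens and three carbons. Neither N1 nor N6 carries a formal charge there. C2 is now a ring carbon with single bonds alone.

Throughout this class two molecules become one; the level is B3LYP-D3(BJ)/def2-SVP in the gas phase, for geometries and harmonic frequencies too; the two reaction energies told here are taken between the separate, relaxed molecules of the two sides, as the product side's energy less the reactant side's; 298.15 K, every species an ideal gas at 1 atm. The correction of this step is +17.3 kcal/mol: its reaction energy is -69.9 kcal/mol in electronic energy and -52.6 kcal/mol in free energy. +13.9 kcal/mol is the entropy term by itself: two freely moving molecules have become one, which trades translation and rotation for vibration; zero-point energy and thermal enthalpy make up the other +3.4 kcal/mol of the correction. Class aside, over 22,021 computed steps in which two molecules become one, none larger than 28 non-hydrogen atoms, the corrections have their median at +18.1 kcal/mol; +16.1 kcal/mol to +19.7 kcal/mol holds four in five; for a similar step of a class not counted here: add 18.1 kcal/mol to its electronic reaction energy; margin 2.0 kcal/mol. The margin is too narrow for some kinds of joining, though, whose correction is only about 15 kcal/mol. +18.1 kcal/mol is the median correction of 137 counted steps of this one class; four in five of them lie from +16.6 kcal/mol to +19.4 kcal/mol; the step told here stands inside that range. For a further step of the class: add 18.1 kcal/mol to its electronic reaction energy to obtain the one in free energy; margin 1.5 kcal/mol, as far as that range reaches from the median; the two margins come from how far the corrections scatter; the error of the level itself is in neither. For this step the coarser estimate is -51.8 kcal/mol, the computed value -52.6 kcal/mol: 0.8 kcal/mol away, inside the coarser rule's margin of 2.0 kcal/mol. The class's rule on this step: -69.9 kcal/mol plus 18.1 kcal/mol gives -51.8 kcal/mol, 0.8 kcal/mol from the computed -52.6 kcal/mol, inside the class's margin of 1.5 kcal/mol; here the two rules come equally near. On the same geometries the more reliable ωB97M-V/def2-TZVP gives this step an electronic reaction energy of -66.9 kcal/mol.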